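`C[C@@:5]1([CH:8]=O)[CH:4]=[CH:7][CH:6]=[C:1]1CC#N`

C5 is the saturated carbon of the five-membered ring, and it carries a methyl group and the formyl group, whose carbon is C8. Its ring neighbours are C4, which carries a hydrogen, and C1, which carries the cyanomethyl group. The ring double bonds are drawn at C4-C7 and C6-C1.

With labels on the reacting atoms, the step runs `C[C@@:5]1([CH:8]=O)[CH:4]=[CH:7][CH:6]=[C:1]1CC#N>>C[C:5]1=[C:1](CC#N)[CH:6]=[CH:7][C@H:4]1[CH:8]=O`. C8-C4 forms and C8-C5 breaks. As drawn, C4-C7 and C6-C1 each drop to a single bond, while C5-C1 and C7-C6 each rise to a double bond. C4 becomes the new saturated ring carbon, and the methyl and cyanomethyl groups stay on C5 and C1.

The step drawn here, read from left to right, is a [1,5]-sigmatropic shift of an acyl group around a cyclopentadiene ring.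

The forecaster reasoned that the carbonyl pi system of the formyl group could overlap with C4 and C5 at once. It reasoned that this bridged and roughly symmetric arrangement would bring the barrier below what a plain alkyl group would need. The forecaster expected one transition state with C8-C5 lengthening and C8-C4 shortening at the same time. That transition state should be central, and the path should run in one stage with no intermediate. The forecaster guessed a definite figure for the barrier.

Now to the calculation. Unless something else is named, an energy here is an electronic energy at B3LYP-D3(BJ)/def2-SVP in the gas phase, and a barrier is counted from the minimum at the reactant end of the path. The charges are IAO charges and the bond orders are of Wiberg's kind, in the IAO basis.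

How many stages does the path have? The blind forecast that the path would run in one stage holds: the path has a single stage.

Where does the transition state lie? The transition state comes at 41% of the stretch of the path in which the bonds change. On its position, the blind forecast that the transition state would be central holds: judged by how far the bond changes have come at the transition state, 50% on average (under 40% early, over 60% late), the transition state is central; the per cent of the stretch says where it lies on the way, which is another measure.

At the transition state the atom to watch is C8: at 41% of the stretch of the path in which the bonds change the electronic energy at B3LYP-D3(BJ)/def2-SVP in the gas phase is 13.5 kcal/mol above the minimum at the reactant end of the path, with C8-C4 at 1.87 Å (bond order 0.45), C8-C5 at 1.88 Å (0.43).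

How high is the climb? The calculation puts it at a barrier of 14.3 kcal/mol in electronic energy above the minimum at the reactant end of the path at ωB97M-V/def2-TZVP//B3LYP-D3(BJ)/def2-SVP in the gas phase, and the path's own figure is a barrier of 13.5 kcal/mol in electronic energy above the minimum at the reactant end of the path at B3LYP-D3(BJ)/def2-SVP in the gas phase. The blind forecast of 23.0 kcal/mol for the barrier in electronic energy above the minimum at the reactant end of the path at B3LYP-D3(BJ)/def2-SVP in the gas phase came out 9.5 kcal/mol too high.

Do the two changing bonds move as one, or in sequence? The blind forecast that the two bonds would change together along the path is left without a verdict here. Each bond at C8 has its own mark: C8-C4 is half changed at 43% of the stretch of the path in which the bonds change, and C8-C5 is half changed at 39% of that stretch.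

The next look goes to C8-C4 and C8-C5: at 98% of the stretch of the path in which the bonds change the electronic energy at B3LYP-D3(BJ)/def2-SVP in the gas phase is 1.8 kcal/mol above the minimum at the reactant end of the path, with C8-C4 at 1.56 Å (bond order 0.88), C8-C5 at 2.28 Å (0.08).

The point at 98% of that stretch is not the path's end: its energy stands 2.9 kcal/mol above the minimum at the product end of the path. The calculation finds a reaction energy in electronic energy between the minima at the two ends of the path at B3LYP-D3(BJ)/def2-SVP in the gas phase that comes to -1.1 kcal/mol.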